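The groups on and next to the reacting atoms can be read from the reaction as drawn: `CS[C:9](=[S:7])[O:4][C@H:1](CCOC(C)=O)[CH3:5]>>CS[C:9]([SH:7])=[O:4].CC(=O)OCC[CH:1]=[CH2:5]`. The step drawn here, read from left to right, is a Chugaev elimination.

In the reactant, C9 is a thiocarbonyl carbon: it has a double bond to S7, a single bond to O4 and a methylthio group. O4 links C9 to C1, a secondary carbon and a stereocentre as drawn. Besides O4 and one hydrogen, C1 bears the methyl carbon C5 and a chain that runs through two methylene groups to the oxygen of an acetate ester. H5 is one of the three hydrogens on C5. Neither the methylthio group nor the acetate ester holds a bond that changes in this step.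

The H5-C5 bond breaks and H5-S7 forms, so H5 passes from carbon to sulfur. The C1-O4 bond breaks in the same step, which parts the molecule into two. C5-C1 rises to a double bond, O4-C9 rises to a double bond, and C9-S7 drops to a single bond. At the saddle point the reacting atoms H5, S7, C9, O4, C1 and C5 form a ring of six atoms. The products are `CS[C:9](=[O:4])[SH:7]`, a carbonyl compound with a thiol sulfur and a methylthio group on C9, and `[CH2:5]=[CH:1]CCOC(C)=O`, a terminal alkene in which C1 bears the chain with the acetate ester and is a stereocentre no more.

Gas phase, electronic energies, barriers from the reactant at its lowest located minimum; the geometries come from B3LYP-D3(BJ)/def2-SVP. At B3LYP-D3(BJ)/def2-SVP this step's barrier is 36.9 kcal/mol, at ωB97M-V/def2-TZVP 43.2 kcal/mol: a move by +6.3 kcal/mol. The class's own record, 105 steps computed alike: a median move of +6.2 kcal/mol, eight of ten from +5.3 kcal/mol to +7.5 kcal/mol: this step lies inside that span. Add the class's median to a barrier at B3LYP-D3(BJ)/def2-SVP: in eight of ten or more of these steps the sum lay within 1.3 kcal/mol of the barrier at ωB97M-V/def2-TZVP; on a next step of the class allow for as much. On this step itself 36.9 kcal/mol with the median added gives 43.1 kcal/mol, 0.1 kcal/mol from the 43.2 kcal/mol at ωB97M-V/def2-TZVP: within that allowance; without the median added the miss is 6.3 kcal/mol; this step is itself among the 105 steps counted.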